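On seeing `[O-:5][C@@](OCC(F)(F)F)([NH+:8]1CCCC1)c1c(SCc2ccc(cc2)C#N)nc(c2CCCCc21)-c1cccs1.[nH:6]1cccc[c:2]1=[O:9]>>c1(c2c(c(nc1SCc1ccc(cc1)C#N)-c1cccs1)CCCC2)[C@]([N:8]1CCCC1)([OH:5])OCC(F)(F)F.[n:6]1[c:2](cccc1)[OH:9]`, the forecaster thought that the pyridone would bridge two sites of the substrate. It reasoned that H6 would move from N6 to O5 while O9 would take H8 from N8. The drawing shows a proton relay by way of 2-pyridone that turns a zwitterionic tetrahedral adduct into the neutral form.

In the drawn substrate, one carbon bears O5, which has a formal negative charge, and N8, which has a formal positive charge and holds H8. That carbon also bears a trifluoroethoxy group, and N8 is part of a five-membered ring. The pyridone holds H6 on N6, and its O9 is double-bonded to C2. Two bonds form, O5-H6 and H8-O9, and two break, N8-H8 and N6-H6. O9-C2 drops to a single bond in the drawn product.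

The forecaster reasoned that O5 would be by far the strongest base present, even with some tempering from the trifluoroethoxy group. It expected O5 to pull strongly on H6. The forecaster judged that the proton on N8 should be quite acidic, given a nitrogen on a carbon bearing two oxygens. O9 should gain basicity as N6 gives up H6, since the ring would then resemble a pyridonate anion. The forecaster assumed that the two bridges would allow nearly linear transfers with little distortion. It reasoned that the cost would mainly reflect the tautomer penalty of the pyridone and brief ion-pair character. At the saddle point, the forecaster pictured H6 mostly on O5, close to a formed but stretched bond. It expected N8-H8 to be stretched but short of broken.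

A neural network potential named OrbMol v2 yielded both energies and geometries. Throughout, the scale is gas-phase electronic energy, from the minimum on the reactant side; at the start of the path the molecules form a single complex.

The step has a barrier of 5.5 kcal/mol. The blind forecast of 3.5 kcal/mol for the barrier lies 2.0 kcal/mol under the calculated value. For the step as a whole, the calculation reports a reaction energy that comes to -0.7 kcal/mol between the path's two minima, the products lying together as one complex. The start is one located arrangement of the partners, in one conformer, which need not be the lowest.

Now the bonds. GFN2-xTB supplied the bond orders, of Wiberg's kind. The proton between N6 and O5 carries an N6-H6 bond order of 0.36 in the transition state and an O5-H6 bond order of 0.50. In length, the bond at N6 has an N6-H6 distance of 1.05 Å in the path's first minimum and N6-H6 at 1.35 Å in the transition structure. The new bond at O5 appears with O5-H6 at 0.99 Å at the product end and O5-H6 at 1.14 Å at the transition state. The guess of 1.08 Å for O5-H6 is 0.06 Å shorter than the calculated value.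

At the carbonyl carbon of the pyridone, the optimised structure shows an O9-C2 bond order of 1.39. The proton between N8 and O9 carries an N8-H8 bond order of 0.71 and an H8-O9 bond order of 0.17. Its new bond at O9 appears with H8-O9 measuring 1.00 Å at the product end and H8-O9 at 1.53 Å in the transition structure. The bond at N8, finally, has N8-H8 of length 1.04 Å at the path's reactant end and N8-H8 at 1.09 Å at the transition state. The guess of 1.18 Å for N8-H8 is 0.09 Å longer than the calculated value. The potential aims to copy ωB97M-V/def2-TZVPD. To agree with DFT on like steps, the energy of the saddle point was lowered by three tenths of a kcal/mol. Zero-point energy is left out of the electronic energies, while a hydrogen moves in this step.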